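Bonds to settle in `C[C@H:7]1[C:3](C2OCCO2)=[CH:8][CH2:5][S:4]1(=O)=O>>C/[CH:7]=[C:3](/C1OCCO1)[CH:8]=[CH2:5].O=[S:4]=O`: C7-S4 and C5-S4 break, and the three carbon-carbon bonds of the ring change order. The step drawn here, read from left to right, is a cheletropic loss of sulfur dioxide from a 3-sulfolene to a diene.

Reactant, atom by atom. `C[C@H:7]1[C:3](C2OCCO2)=[CH:8][CH2:5][S:4]1(=O)=O` is a neutral molecule built on a five-membered ring of C7, C3, C8, C5 and S4. S4 is the one heteroatom in that ring: it carries two oxygens, each drawn doubly bonded, and its other two bonds run to C7 and C5. C7 is a stereocentre, bearing a methyl group and one hydrogen besides its ring bonds to S4 and C3. C5 is a plain methylene with two hydrogens. C3 and C8 share the ring's one carbon-carbon double bond; C8 has one hydrogen, and C3 carries a dioxolane ring, attached through the carbon between that ring's two oxygens. The dioxolane is a five-membered ring of its own, two oxygens and three carbons, and none of its bonds changes in this step.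

With C7-S4 and C5-S4 gone, S4 leaves with its two oxygens as the separate molecule `O=S=O`. In the carbon chain left behind, C7-C3 rises to a double bond, C8-C5 rises to a double bond, and C3-C8 drops to a single bond. The organic product `[CH2:5]=[CH:8]/[C:3](=[CH:7]\C)C1OCCO1` is an open-chain diene: C7 now bears the methyl group and one hydrogen and is no longer a stereocentre, C3 keeps the dioxolane ring, C8 keeps its hydrogen, and C5 is a terminal methylene. As drawn, the methyl group on C7 and the dioxolane ring on C3 lie trans across the new C7-C3 double bond.

Barriers from the reactant at its lowest located minimum, in electronic energy, in the gas phase, on geometries optimised at B3LYP-D3(BJ)/def2-SVP. From M06-2X/def2-TZVP to ωB97M-V/def2-TZVP this step's barrier goes from 34.2 kcal/mol to 36.7 kcal/mol: by +2.5 kcal/mol. That move has a median of +2.1 kcal/mol in its class (477 steps computed alike) and runs from +1.7 kcal/mol to +2.7 kcal/mol in eight of ten: this step lies inside that span. A next step of this class computed alike: its barrier at M06-2X/def2-TZVP plus the class's median, give or take 0.6 kcal/mol, is what to expect at ωB97M-V/def2-TZVP: it held in eight of ten or more of these steps. Held against this step: the sum, 36.3 kcal/mol, lies 0.4 kcal/mol from the barrier at ωB97M-V/def2-TZVP, 36.7 kcal/mol: inside the allowance.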